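The two partners are `N=[C:4]=[O:8]` and `C=[CH:3][NH:5]O`. In the first, C4 stands between a terminal nitrogen that carries a hydrogen and the oxygen O8, doubly bonded to both as drawn. In the second, N5 bears a hydroxyl group, a hydrogen and the vinyl carbon C3, which is doubly bonded to a terminal methylene end.

What has to happen to reach `[H]/N=[C:4](/[O:8][CH:3]=C)[NH:5]O`? N5-C4 forms and C3-O8 forms, while N5-C3 breaks. C4-O8 drops to a single bond. The vinyl group is thereby handed from nitrogen to oxygen, and the reacting atoms N5, C4, O8 and C3 close a ring of four atoms at the transition state.

What would one expect from the drawings alone? The forecaster reasoned that N5 keeps a lone pair and that C4 is a strongly electrophilic carbon, so that the nitrogen should reach for C4 as the opening event. It thought that the cumulated system could take up the negative charge that this creates. The forecaster judged that the bond from C3 to N5 is strengthened by conjugation with the vinyl double bond, so that the transfer of C3 to O8 should come afterwards. From this sequence it expected a single transition state on a path with two recognisable stages. It expected that transition state to be central in overall progress. The forecaster argued that a four-centre migration of carbon should be costly, and it thought that the charge taken up by the first partner would soften the cost somewhat.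

Before the path is followed, two conventions are needed: bond orders are Wiberg bond orders in the IAO basis, and what follows is electronic energy at B3LYP-D3(BJ)/def2-SVP in the gas phase wherever nothing else is named, with each barrier counted from the complex of the two partners.

Where do the three bonds stand in the middle of the stretch? The calculation finds that at 50% of the stretch of the path in which the bonds change the electronic energy at B3LYP-D3(BJ)/def2-SVP in the gas phase is 57.0 kcal/mol above the complex of the two partners, with N5-C4 at 1.58 Å (bond order 0.70), C3-O8 at 2.01 Å (0.19), N5-C3 at 1.63 Å (0.83).

Which bond moves when? On the sequence of the two new bonds, the blind forecast that N5-C4 would change before C3-O8 along the path holds: along the path N5-C4 changes before C3-O8. For the bond that has to go, along the path N5-C3 lags behind N5-C4.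

Where is the top of the path? The transition state lies at 65% of the stretch of the path in which the bonds change. As to its character, the blind forecast that the transition state would be central holds: judged by how far the bond changes have come, the transition state is central.

Does the path fall into separate parts? The forecast that the path would run in two stages does not hold: the path has a single stage.

How high is the top? The optimised saddle point stands for a barrier in electronic energy above the complex of the two partners at B3LYP-D3(BJ)/def2-SVP in the gas phase that comes to 68.6 kcal/mol. A single-point energy on the same geometry yields a barrier in electronic energy above the complex of the two partners at ωB97M-V/def2-TZVP//B3LYP-D3(BJ)/def2-SVP in the gas phase that comes to 67.0 kcal/mol. Regarding the height, the blind forecast of 38.0 kcal/mol for the barrier in electronic energy above the complex of the two partners at B3LYP-D3(BJ)/def2-SVP in the gas phase came out 30.6 kcal/mol too low.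

What remains is the end of the stretch, where the vinyl carbon is to be looked for at oxygen: at 100% of the stretch of the path in which the bonds change the electronic energy at B3LYP-D3(BJ)/def2-SVP in the gas phase is 36.9 kcal/mol above the complex of the two partners, with N5-C4 at 1.41 Å (bond order 1.02), C3-O8 at 1.42 Å (0.95), N5-C3 at 2.21 Å (0.07).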